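The 4-methylphenyl member is drawn as `Cc1ccc([C:9]#[N+:8][CH-:7][C:1](C)=[CH2:6])cc1>>Cc1ccc([C:9]2=[N:8][CH:7]=[C:1](C)[CH2:6]2)cc1`, and the 4-(methoxycarbonyl)phenyl member as `COC(=O)c1ccc([C:9]#[N+:8][CH-:7][C:1](C)=[CH2:6])cc1>>COC(=O)c1ccc([C:9]2=[N:8][CH:7]=[C:1](C)[CH2:6]2)cc1`. The pair shown is made of two reactions of a single class: from left to right as drawn, a 1,5-electrocyclisation of a C-vinyl nitrile ylide each time.

Both members share one reacting chain of atoms, C9, N8, C7, C1 and C6, and the bond changes along it are alike. On each left-hand side stands an open-chain ylide. C9 is triply bonded to N8, which carries a formal positive charge; N8 is singly bonded to C7, which carries a formal negative charge; C7 is joined to C1, which bears a methyl group and a double bond to the terminal methylene carbon C6. On each right-hand side stands a neutral product that holds a five-membered ring with one nitrogen atom. The new bond C9-C6 closes that ring. C7-C1 rises to a double bond, and C1-C6 drops to a single bond. C9-N8 is drawn triple on the left and double on the right. The formal charges on N8 and C7 are gone, and no pair of atoms bonded on the left stands unbonded on the right.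

The members differ in one group, the aryl group on C9. Its phenyl ring sits directly on C9, an atom whose bonds change, on each side of the reaction. The 4-methylphenyl member has a methyl group at the para position of that ring, and the 4-(methoxycarbonyl)phenyl member has a methoxycarbonyl group there. This varied substituent stands further off, across the ring from the carbon bound to C9.

Neither the level nor the medium changes: each number is a reaction energy at B3LYP-D3(BJ)/def2-SVP in the gas phase; one definition serves both members: right-hand side less left-hand side, taken between the reactant and the product, each at its lowest located minimum; which member has the lower, that is the more negative, reaction energy is said only for differences above 1.0 kcal/mol; the structures of reactants and products were optimised once, at B3LYP-D3(BJ)/def2-SVP, and their harmonic frequencies come from that level too; in the free energies the temperature is 298.15 K and each molecule is an ideal gas at 1 atm. Taken in electronic energy, the reaction energy is -42.2 kcal/mol in the 4-methylphenyl member's case and -43.3 kcal/mol in the 4-(methoxycarbonyl)phenyl member's: the 4-(methoxycarbonyl)phenyl member is lower in reaction energy by 1.1 kcal/mol. For the reaction energy in free energy the calculation returns -37.9 kcal/mol for the 4-methylphenyl member and -39.4 kcal/mol for the 4-(methoxycarbonyl)phenyl member; the two differ by 1.5 kcal/mol, with the 4-(methoxycarbonyl)phenyl member the lower. On paper, the 4-(methoxycarbonyl)phenyl member's reaction forwards and the 4-methylphenyl member's backwards add up to an exchange, whose energy is the 4-(methoxycarbonyl)phenyl member's reaction energy less the 4-methylphenyl member's. The 4-methylphenyl member's reaction energy shifts by +4.3 kcal/mol between electronic energy and free energy; the 4-(methoxycarbonyl)phenyl member's shifts by +3.9 kcal/mol; the difference reads -1.1 kcal/mol in electronic energy and -1.5 kcal/mol in free energy and so changes by 0.4 kcal/mol. For this class the count runs over 112 pairs, which draw on 98 reactions: 0.6 kcal/mol is the median size of a difference's change, 3.9 kcal/mol that of a reaction energy's shift; in eight pairs out of ten the change is 1.1 kcal/mol or less; 81 pairs can be ranked in electronic energy, and in free energy the ranking is unchanged in 78, reversed in none and lost, as too close, in 3; this pair is part of that count. If the pair is a new one of this class, the difference in free energy can be put equal to the one in electronic energy, a rule that is off by 1.1 kcal/mol or less eight times out of ten; the lower member stays the lower in 78 of 81 pairs that can be ranked; the 0.6 kcal/mol of a difference compares with 3.9 kcal/mol for a reaction energy on its own: at least double; the 1.1 kcal/mol reflects how the differences scatter, not how accurate the harmonic treatment is. This pair: a change of 0.4 kcal/mol in the difference, within the 1.1 kcal/mol that covers eight pairs in ten; the 4-(methoxycarbonyl)phenyl member stays the lower member, in electronic energy and in free energy.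

How often such an estimate holds was counted on some computed cases of the class; for further cases it may hold less often.

With the geometries unchanged, a better level, ωB97M-V/def2-TZVP, gives electronic reaction energies of -49.8 kcal/mol for the 4-methylphenyl member and -51.0 kcal/mol for the 4-(methoxycarbonyl)phenyl member.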